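Student: Here is the step, `COC(=O)N[C:6](=[CH:2]/[CH:10]=[CH2:5])/[CH:1]=[CH:3]\[CH3:7]>>COC(=O)N[C:6](/[CH:2]=[CH:10]\[CH3:5])=[CH:1]/[CH:3]=[CH2:7]`. How high is the barrier, and what does the transition state look like?

Tutor: The first thing the forecaster thought was that reactant and product would be the same kind of molecule. It reasoned that both sides were conjugated trienes with a methyl group at one end and a methylene end at the other, and that the carbamate nitrogen stayed on the central carbon in both.

Let us check that against the drawing, atom by atom. On the left, C7 is the methyl carbon and carries H7. From C7 the chain runs to C3, then to C1, C6, C2 and C10, and it stops at the methylene end C5. The carbamate nitrogen stands on C6. On the right, the former H7 sits on C5. So H7-C7 breaks and H7-C5 forms. Meanwhile C7-C3, C1-C6 and C2-C10 each rise to a double bond, while C3-C1, C6-C2 and C10-C5 each drop to a single bond.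

As drawn, from left to right, this step is a [1,7]-sigmatropic hydrogen shift.

Now back to the reasoning from the structures. The forecaster argued that the nitrogen on C6 could stabilize the delocalized transition state, and that the barrier should sit somewhat below that of a bare hydrocarbon triene. The forecaster reasoned that the long chain would let the hydrogen bridge the two ends with ease. A hydrogen passing between two such matched ends should meet a central transition state, midway between reactant and product. The two partial bonds to H7 should then be nearly equal in length, each stretched beyond a normal carbon-hydrogen bond and short of full cleavage.

Now for the calculation. Energies are given in enthalpy at M06-2X/def2-TZVP//B3LYP-D3(BJ)/def2-SVP in the gas phase, unless something else is named, and a barrier is counted from the reactant at its lowest located minimum. Start with the balance of the step: the calculation has a 0.0 kcal/mol reaction energy in enthalpy between the separate, relaxed molecules of the two sides at M06-2X/def2-TZVP//B3LYP-D3(BJ)/def2-SVP in the gas phase. The computed climb is a 21.8 kcal/mol barrier in enthalpy above the reactant at its lowest located minimum at M06-2X/def2-TZVP//B3LYP-D3(BJ)/def2-SVP in the gas phase. The blind forecast of 21.0 kcal/mol for the barrier in enthalpy above the reactant at its lowest located minimum at M06-2X/def2-TZVP//B3LYP-D3(BJ)/def2-SVP in the gas phase came out 0.8 kcal/mol too low, which counts as a hit.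

Next, the hydrogen's two contacts. The path opens with H7-C7 measuring 1.11 Å at the reactant end of the path and closes with H7-C5 measuring 1.11 Å at the product end of the path. Between those ends, the optimised structure has H7-C7 measuring 1.38 Å at the transition state. The forecast of 1.43 Å for H7-C7 came out 0.05 Å too long, which counts as a hit. The contact to the methylene end shows H7-C5 measuring 1.38 Å. The forecast of 1.43 Å for H7-C5 came out 0.05 Å too long, which counts as a hit.

To see how far the electrons have moved, we need one more convention: by bond order is meant the Wiberg bond order in the IAO basis, by charge the IAO charge, at B3LYP-D3(BJ)/def2-SVP. The hydrogen's two contacts appear as H7-C5 with a bond order of 0.45 at the transition state and H7-C7 with a bond order of 0.46. The carbon chain has C7-C3 with a bond order of 1.37, C1-C6 with a bond order of 1.35 and C2-C10 with a bond order of 1.47. Beside these stand C3-C1 with a bond order of 1.46, C6-C2 with a bond order of 1.34 and C10-C5 with a bond order of 1.36.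

The charges are worth reading in pairs, each atom at its start and at the saddle point. The migrating hydrogen shows a charge of 0.14 e on H7 at the reactant end of the path and a charge of 0.16 e on H7 at the transition state. The carbon it leaves shows a charge of -0.39 e on C7 at the reactant end of the path and a charge of -0.34 e on C7 at the transition state. The carbon it joins shows a charge of -0.30 e on C5 at the reactant end of the path and a charge of -0.35 e on C5 at the transition state.

That leaves your second question, the look of the transition state. H7-C7 has made 52% of its change in bond order, and H7-C5 has made 48% of its change in bond order. On average the two forming and breaking bonds stand at 50% of their change in bond order. H7-C7 and H7-C5 are about equally far along at the transition state. Along the path the bonds change in one stage. The blind forecast that the transition state would be central holds: the transition state is central.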